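Two bonds have to be made in `CS(=O)(=O)[N:3]=[N+:1]=[N-:2].COC(=O)C[C:5]#[CH:6]>>COC(=O)C[c:5]1[n:2][n:1][n:3](S(C)(=O)=O)[cH:6]1`: N3-C6 and N2-C5, and none is drawn as broken. Begin with the azide and read it atom by atom: `CS(=O)(=O)[N:3]=[N+:1]=[N-:2]` carries the methylsulfonyl group on N3, N1 stands in the middle of the three nitrogens, and N2 stands at the open end of the chain. The alkyne `[CH:6]#[C:5]CC(=O)OC` has a hydrogen on C6, its terminal carbon, while C5 carries the methylene group that leads on to the methyl ester. So N3 has to bond to the carbon with the hydrogen, and N2 to the carbon with the side chain. The drawing of `COC(=O)Cc1cn(S(C)(=O)=O)nn1` shows what comes of that: a five-membered ring of three nitrogens and two carbons, with the methylsulfonyl group on a nitrogen and the ester side chain on a carbon.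

As drawn, from left to right, this step is a 1,3-dipolar cycloaddition of an azide to an alkyne.

A drawing names the atoms that end up joined; the route has to be tested in numbers, and the terms of those numbers come ahead of them. The setting, unless another is named: electronic energy, B3LYP-D3(BJ)/def2-SVP, the gas phase, with a barrier measured from the complex of the two partners. As for the other quantities, the charges are IAO charges and the bond orders are of Wiberg's kind, in the IAO basis.

Start with the two pairs of atoms, N3 with C6 and N2 with C5. How far apart are they on the climb? Once 4% of the stretch of the path in which the bonds change lies behind, the electronic energy at B3LYP-D3(BJ)/def2-SVP in the gas phase has come to 15.6 kcal/mol above the complex of the two partners; N3-C6 measures 2.43 Å (bond order 0.08), N2-C5 measures 2.50 Å (0.08).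

Where, then, does the transition state lie? The transition state comes at 29% of the stretch of the path in which the bonds change. And how high is it? The climb comes out as a 20.8 kcal/mol barrier in electronic energy above the complex of the two partners at B3LYP-D3(BJ)/def2-SVP in the gas phase, with a 23.8 kcal/mol barrier in electronic energy above the complex of the two partners at ωB97M-V/def2-TZVP//B3LYP-D3(BJ)/def2-SVP in the gas phase right beside it.

Now test N3-C6 against N2-C5. Has either of them got ahead at the transition state? At the transition state, N3-C6 and N2-C5 are about equally far along. One point can be a lucky one, though. Along the path as a whole, do N3-C6 and N2-C5 change together or one after the other? Along the path N3-C6 and N2-C5 change together. Along the path the bonds change in one stage. Press the matter bond by bond. At what place in the stretch is each of the two half changed? N3-C6 is half changed at 53% of the stretch of the path in which the bonds change, and N2-C5 is half changed at 53% of that stretch.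

Then back to N3-C6 and N2-C5, on the other side of the transition state. What do the two bonds measure there? Once 96% of the stretch of the path in which the bonds change lies behind, the electronic energy at B3LYP-D3(BJ)/def2-SVP in the gas phase has come to 41.3 kcal/mol below the complex of the two partners; N3-C6 measures 1.44 Å (bond order 1.15), N2-C5 measures 1.42 Å (1.21).

Still, from the point at 96% of that stretch the energy has 21.1 kcal/mol yet to fall to the minimum at the product end of the path. Over the step as drawn, the calculation gives a -62.4 kcal/mol reaction energy in electronic energy between the minima at the two ends of the path at B3LYP-D3(BJ)/def2-SVP in the gas phase.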